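Start with the drawing: `CC(=O)[N-:4]/[N+:5](C)=[N:7]/C(F)(F)F.Br[C:1]#[CH:8]>>CC(=O)[N:4]1[N:5](C)[N:7](C(F)(F)F)[CH:8]=[C:1]1Br`. On the left, N4 carries the acetyl group and a formal negative charge, N5 carries a methyl group and a formal positive charge, and N7 carries the trifluoromethyl group. On the alkyne, C1 bears the bromine and C8 bears a hydrogen. The drawing asks for two new bonds, N7-C8 and N4-C1. The product is a ring of five atoms: three nitrogens in a row and two carbons joined by a double bond.

As drawn, from left to right, this step is a 1,3-dipolar cycloaddition of an azimine to an alkyne.

The forecaster reasoned that the azimine should pair well with an alkyne whose empty orbital is lowered by bromine. It reasoned that the acetyl group and the trifluoromethyl group would temper the dipole and keep the barrier from being very low. The forecaster reasoned that the two new carbon-nitrogen bonds would make the step clearly downhill. It expected the gain to be limited by lone pairs repelling one another on three adjacent nitrogens and by the acetyl group giving up its hold on the charge.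

Now for the climb itself. The level is ωB97M-V/def2-TZVP//B3LYP-D3(BJ)/def2-SVP in the gas phase and the energies are given in electronic energy, unless something else is named; a barrier is counted from the separated molecules. The calculation puts the step at a 15.1 kcal/mol barrier in electronic energy above the separated molecules at ωB97M-V/def2-TZVP//B3LYP-D3(BJ)/def2-SVP in the gas phase. The blind forecast of 17.0 kcal/mol for the barrier in electronic energy above the separated molecules at ωB97M-V/def2-TZVP//B3LYP-D3(BJ)/def2-SVP in the gas phase came out 1.9 kcal/mol too high, which counts as a hit.

A synthetic chemist will want to know which number to quote, so take the kinds of energy in turn. First comes a 16.0 kcal/mol barrier in electronic energy with zero-point energy above the separated molecules at ωB97M-V/def2-TZVP//B3LYP-D3(BJ)/def2-SVP in the gas phase. Enthalpy gives a 15.4 kcal/mol barrier in enthalpy above the separated molecules at ωB97M-V/def2-TZVP//B3LYP-D3(BJ)/def2-SVP in the gas phase. The free energy of activation is the difference in free energy between the saddle point and the separated reactants, the quantity that governs the rate of the step. The same saddle point now stands at a 27.9 kcal/mol barrier in free energy (harmonic, 1 atm) above the separated molecules at ωB97M-V/def2-TZVP//B3LYP-D3(BJ)/def2-SVP in the gas phase. The low-mode treatment gives a 28.2 kcal/mol barrier in free energy (low modes after Grimme, 1 atm) above the separated molecules at ωB97M-V/def2-TZVP//B3LYP-D3(BJ)/def2-SVP in the gas phase. The harmonic figure at the other standard state is a 26.0 kcal/mol barrier in free energy (harmonic, 1 M) above the separated molecules at ωB97M-V/def2-TZVP//B3LYP-D3(BJ)/def2-SVP in the gas phase. Its partner with the low-mode treatment is a 26.3 kcal/mol barrier in free energy (low modes after Grimme, 1 M) above the separated molecules at ωB97M-V/def2-TZVP//B3LYP-D3(BJ)/def2-SVP in the gas phase.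

Then change the method and keep the structures. Side by side, the barrier in electronic energy above the separated molecules in the gas phase, always with the saddle point and the minima on both sides as optimised at B3LYP-D3(BJ)/def2-SVP, comes to 8.0 kcal/mol at B3LYP-D3(BJ)/def2-SVP, 7.5 kcal/mol at B3LYP-D3(BJ)/6-31G(d), 11.8 kcal/mol at ωB97X-D/def2-SVP and 15.1 kcal/mol at ωB97M-V/def2-TZVP. Set against B3LYP-D3(BJ)/def2-SVP, B3LYP-D3(BJ)/6-31G(d)//B3LYP-D3(BJ)/def2-SVP moves the barrier, counted from the separated molecules, by 0.5 kcal/mol, which counts as about the same, both in electronic energy in the gas phase. Next, set against B3LYP-D3(BJ)/def2-SVP, ωB97X-D/def2-SVP//B3LYP-D3(BJ)/def2-SVP raises the barrier, counted from the separated molecules, by 3.8 kcal/mol, both in electronic energy in the gas phase.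

Last comes where the step leads. The path ends at a reaction energy of -62.9 kcal/mol in electronic energy between the minima at the two ends of the path at ωB97M-V/def2-TZVP//B3LYP-D3(BJ)/def2-SVP in the gas phase. The same path also has a reaction energy of -61.3 kcal/mol in electronic energy between the minima at the two ends of the path at B3LYP-D3(BJ)/def2-SVP in the gas phase. The calculation also has a reaction energy of -67.7 kcal/mol in electronic energy between the separate, relaxed molecules of the two sides at ωB97M-V/def2-TZVP//B3LYP-D3(BJ)/def2-SVP in the gas phase. The blind forecast of -38.0 kcal/mol for the reaction energy in electronic energy between the separate, relaxed molecules of the two sides at ωB97M-V/def2-TZVP//B3LYP-D3(BJ)/def2-SVP in the gas phase came out 29.7 kcal/mol too high.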